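`CC(C)[C@@:4](C)([CH3:7])[O:6][CH:2]=[O:5]`

One position varies: the group on C4. I try four groups there: isopropyl, 4-fluorophenyl, phenyl and trifluoromethyl. Everything else stays the same. C4 also carries a methyl group, the methyl carbon C7 and the oxygen O6. O6 is joined to C2, and C2 bears a double bond to O5 and one hydrogen.

I draw the isopropyl member in full: `CC(C)[C@@:4](C)([CH3:7])[O:6][CH:2]=[O:5]>>CC(C)[C:4](C)=[CH2:7].[O:6]=[CH:2][OH:5]`. The other three reactants are `CC(C)(OC=O)c1ccc(F)cc1`, `CC(C)(OC=O)c1ccccc1` and `CC(C)(OC=O)C(F)(F)F`.

Now I read the bonds off the drawing. H7 leaves C7, so H7-C7 breaks. H7 ends up on O5, so H7-O5 forms. C4-O6 breaks as well. C7-C4 rises to a double bond. O6-C2 rises to a double bond. C2-O5 drops to a single bond. The two products are an alkene and formic acid. I walk round the reacting atoms: H7, C7, C4, O6, C2, O5, and back to H7. That is a ring of six atoms at the transition state, in every member.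

What differs? The varied group stands directly on C4, outside that ring. C4 is the carbon that gives up O6, and it is also bonded to C7. In all four members the atom attached to C4 is a carbon. I sort the groups into two pairs. Isopropyl and trifluoromethyl are open-chain groups: the attached carbon bears two methyl groups and a hydrogen in one, three fluorines in the other. Phenyl and 4-fluorophenyl are ring groups. They differ by one fluorine, on the ring carbon opposite the point of attachment.

Two questions are open. How high is the barrier in each member? Which other quantity changes from member to member along with it?

I need energies now. What follows is electronic energy at ωB97M-V/def2-TZVP on geometries from B3LYP-D3(BJ)/def2-SVP in the gas phase wherever nothing else is named, with each barrier counted from the reactant at its lowest located minimum. I line the four members up, in rising order of the barrier in electronic energy above the reactant at its lowest located minimum at ωB97M-V/def2-TZVP//B3LYP-D3(BJ)/def2-SVP in the gas phase: the isopropyl member, 43.0 kcal/mol, and the 4-fluorophenyl member, 43.8 kcal/mol, and the phenyl member, 44.0 kcal/mol, about the same; the trifluoromethyl member, 50.8 kcal/mol. The calculation gives a range of 7.8 kcal/mol between the lowest and the highest value of the barrier in electronic energy above the reactant at its lowest located minimum at ωB97M-V/def2-TZVP//B3LYP-D3(BJ)/def2-SVP in the gas phase in the series.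

I take one quantity at a time, and the reaction energy comes next. I write down a reaction energy of 18.4 kcal/mol in electronic energy between the separate, relaxed molecules of the two sides at ωB97M-V/def2-TZVP//B3LYP-D3(BJ)/def2-SVP in the gas phase for the isopropyl member. Beside it stands a reaction energy of 16.7 kcal/mol in electronic energy between the separate, relaxed molecules of the two sides at ωB97M-V/def2-TZVP//B3LYP-D3(BJ)/def2-SVP in the gas phase for the 4-fluorophenyl member. Then comes a reaction energy of 16.7 kcal/mol in electronic energy between the separate, relaxed molecules of the two sides at ωB97M-V/def2-TZVP//B3LYP-D3(BJ)/def2-SVP in the gas phase for the phenyl member. The remaining entry is a reaction energy of 17.5 kcal/mol in electronic energy between the separate, relaxed molecules of the two sides at ωB97M-V/def2-TZVP//B3LYP-D3(BJ)/def2-SVP in the gas phase for the trifluoromethyl member.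

Now I go to the transition state itself. The charges are IAO charges and the bond orders are of Wiberg's kind, in the IAO basis, at B3LYP-D3(BJ)/def2-SVP. Where does it stand on the path? The transition state is central in all four members.

How long is the bond that C4 gives up? In rising order of the length of C4-O6 at the transition state: the trifluoromethyl member, 2.05 Å; the isopropyl member, 2.22 Å; the phenyl member, 2.28 Å, and the 4-fluorophenyl member, 2.29 Å, about the same. And the bond that H7 is leaving? In rising order of the length of H7-C7 at the transition state: the 4-fluorophenyl member, 1.23 Å, and the phenyl member, 1.24 Å, and the isopropyl member, 1.26 Å, about the same; the trifluoromethyl member, 1.32 Å. And the bond that H7 is making? In rising order of the length of H7-O5 at the transition state: the trifluoromethyl member, 1.30 Å; the isopropyl member, 1.39 Å; the 4-fluorophenyl member, 1.44 Å, and the phenyl member, 1.44 Å, about the same.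

Next I compare bonds inside one member, starting with isopropyl. At the transition state of the isopropyl member, C4-O6 is further along than H7-O5, and at the transition state of the isopropyl member, C4-O6 is further along than H7-C7. I turn to the phenyl member. C4-O6 is further along than H7-O5 at the transition state of the phenyl member, and at the transition state of the phenyl member, C4-O6 is further along than H7-C7. Then I take the 4-fluorophenyl member. At the transition state of the 4-fluorophenyl member, H7-O5 is less advanced than C4-O6, and at the transition state of the 4-fluorophenyl member, H7-C7 is less advanced than C4-O6.

Charge is my last quantity. What does the carbon carrying the group hold? In rising order of the charge on C4 at the transition state: the trifluoromethyl member, 0.20 e; the 4-fluorophenyl member, 0.26 e, and the phenyl member, 0.26 e, and the isopropyl member, 0.28 e, about the same. And the oxygen that it gives up? In rising order of the charge on O6 at the transition state: the 4-fluorophenyl member, -0.53 e, and the isopropyl member, -0.53 e, and the phenyl member, -0.53 e, about the same; the trifluoromethyl member, -0.47 e. And the oxygen that takes up the hydrogen? In rising order of the charge on O5 at the transition state: the 4-fluorophenyl member, -0.51 e, and the phenyl member, -0.51 e, and the isopropyl member, -0.49 e, about the same; the trifluoromethyl member, -0.45 e.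

That leaves the moving hydrogen and the carbon it comes from. The isopropyl member has H7 with a charge of 0.27 e at the transition state of the isopropyl member and C7 with a charge of -0.45 e. The 4-fluorophenyl member has H7 with a charge of 0.25 e at the transition state of the 4-fluorophenyl member and C7 with a charge of -0.44 e. The phenyl member has H7 with a charge of 0.26 e at the transition state of the phenyl member and C7 with a charge of -0.45 e. The trifluoromethyl member has H7 with a charge of 0.28 e at the transition state of the trifluoromethyl member and C7 with a charge of -0.46 e.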